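What bonds have to be made and broken in `c1ccc([N+:4](=[CH2:6])[O-:9])cc1.COC[C:7]#[N:5]>>COC[C:7]1=[N:5][CH2:6][N:4](c2ccccc2)[O:9]1`?

The step drawn here, read from left to right, is a 1,3-dipolar cycloaddition of a nitrone to a cyano group.

Two bonds have to be made, C6-N5 and O9-C7, and no pair of atoms comes apart as drawn. Look next at what sits on the reacting atoms. In the nitrone, N4 carries a formal positive charge and three partners: a phenyl group, the methylene carbon C6 through a double bond, and O9, which has a formal negative charge. C6 has two hydrogens and O9 has no further partner. The other molecule is methoxyacetonitrile, whose cyano carbon C7 bears a methoxymethyl group and whose cyano nitrogen N5 is terminal. C6-N4 drops to a single bond. N5-C7, triple in the cyano group, is a double bond in the product. The product is neutral, a five-membered ring of O9, N4, C6, N5 and C7.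

The geometries are those optimised in the gas phase, and a solvent model enters by single-point energies on them; barriers are told in electronic energy, at B3LYP-D3(BJ)/def2-SVP; a barrier is counted from the separated molecules. The barrier of this step is 4.3 kcal/mol in the gas phase, 6.5 kcal/mol in a conductor-like polarizable continuum model of toluene, a shift of +2.2 kcal/mol with the change of medium. Among the steps counted for the class, 56 in all, the shift of the barrier has +2.2 kcal/mol as its median and +0.9 kcal/mol to +3.3 kcal/mol as the span of eight in ten; this step belongs to those counted and lies within that span. As for a further step of this class, to get the barrier in the conductor-like model of toluene, add 2.2 kcal/mol to the one in the gas phase; the margin on that is 1.3 kcal/mol, the farthest that the span runs from its median; the margin tells how well the one medium's barrier can stand in for the other's, nothing on the continuum model's accuracy; at 1.3 kcal/mol the margin is over half of the median's 2.2 kcal/mol: the rule says which way the barrier shifts rather than how far. For the step at hand, 4.3 kcal/mol plus 2.2 kcal/mol gives 6.5 kcal/mol, the very value computed in the conductor-like model of toluene, to the tenth; the barrier in the gas phase, left as it is, lies 2.2 kcal/mol from the value computed in the conductor-like model of toluene.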